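The bonds to be made and broken carry the labels of `O[C:2](C[CH:6]([NH2:9])[CH3:3])=[O:4]>>[H]/[N:9]=[CH:6]/C[C:2](O)([OH:4])[CH3:3]`: C2-C3 and O4-H9 are the ones to be made, C3-C6 and N9-H9 the ones to be broken. A carbon-carbon bond forms, a hydrogen-oxygen bond forms, a carbon-carbon bond breaks, a hydrogen-nitrogen bond breaks, a carbon-nitrogen single bond becomes a double bond and a carbon-oxygen double bond becomes a single bond: this pattern the step shares with the other members of its class, steps that start from one molecule, all from a public data set, all recomputed alike. Of a structure only the changing bonds, and which of them have an atom in common, decide on membership; 10 non-hydrogen atoms is the largest member's size. The reactant, `[CH3:3][CH:6]([NH2:9])C[C:2](=[O:4])O`, is an open-chain amino acid with four carbons in its chain. Its carboxylic acid carbon, C2, bears a hydroxyl group, the doubly bonded oxygen O4 and a methylene group. That methylene group links C2 to C6. C6 bears one hydrogen, the methyl carbon C3 and the amino nitrogen N9, and H9 is one of the two hydrogens on N9. The reacting atoms therefore lie at the two ends of the methylene link and on the groups attached there. C2-O4 drops to a single bond, and C6-N9 rises to a double bond. At the saddle point the reacting atoms form a ring of six atoms. The product, `[H]/[N:9]=[CH:6]/C[C:2]([CH3:3])(O)[OH:4]`, has a geminal diol at C2, where the new C2-C3 bond gives that carbon a methyl group and the new O4-H9 bond makes O4 a second hydroxyl group. At C6 it has an imine, with one hydrogen on C6 and one on N9. Geometries from B3LYP-D3(BJ)/def2-SVP; on them electronic energies in the gas phase, barriers from the minimum at the reactant end of the path. At M06-2X/def2-TZVP this step's barrier is 83.8 kcal/mol, at ωB97M-V/def2-TZVP 83.2 kcal/mol: a move by -0.6 kcal/mol. The class's own record, 60 steps computed alike: a median move of +0.2 kcal/mol, eight of ten from -0.9 kcal/mol to +2.9 kcal/mol: this step lies inside that span. The class's median move is small, +0.2 kcal/mol, so it is the allowance that counts; for a next step computed alike expect the barrier at ωB97M-V/def2-TZVP within 2.7 kcal/mol of its barrier at M06-2X/def2-TZVP plus the class's median: in the class itself that held for eight of ten or more of the steps. This step's own barriers, 83.8 kcal/mol at M06-2X/def2-TZVP and 83.2 kcal/mol at ωB97M-V/def2-TZVP, differ by 0.6 kcal/mol; the sum with the median, 84.0 kcal/mol, is 0.8 kcal/mol off, within the allowance; for this one step adding the median widens the miss. The 60 steps counted include this step.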